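`C[C:9](N)([NH2:3])[CH:5](O)[CH:4](O)[CH2:8]O>>[H]/[N:3]=[C:9](\C)N.O/[CH:4]=[CH:5]\O.O[CH3:8]`

As drawn, a four-carbon chain bearing three hydroxyl groups ends at a carbon that carries a methyl group and two amino groups. It falls apart into an amidine, an enediol and methanol. C9-C5 breaks, C4-C8 breaks, N3-H3 breaks, and C8-H3 forms; the reacting atoms form a ring of six atoms at the transition state. In the calculation, at the product end of the path the product molecules lie side by side in one complex.

The Wiberg bond orders (IAO basis, at B3LYP-D3(BJ)/def2-SVP) of the bonds that change, each at the reactant end of the path, at the transition state and at the product end: C8-H3 0.00, 0.22, 0.93; N3-H3 0.92, 0.68, 0.03; C9-C5 0.93, 0.36, 0.00; C4-C8 0.98, 0.33, 0.00; C9-N3 1.01, 1.29, 1.78; C5-C4 0.97, 1.37, 1.79.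

C4-C8 joins the terminal hydroxymethyl group to the chain, and C8-H3 is the bond by which that group takes up the hydrogen of the amino group; among the bonds that form or break the one furthest along at the transition state is C4-C8, which breaks, at 67% of its change in bond order; the one least far along is C8-H3, which forms, at 24%. The synchronicity at the transition state is 0.71: it is counted only over the bonds that form or break (C8-H3, N3-H3, C9-C5 and C4-C8), not over those that only change their order, and 1 would mean that all of them have gone through the same share of their change in bond order. The transition state has a single imaginary frequency of 651i cm-1; of the stretching of the four forming and breaking bonds in that mode C8-H3 makes up the largest share, 40%.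

The IAO charges on the named atoms, at B3LYP-D3(BJ)/def2-SVP, in e, again at the reactant end of the path, the transition state and the product end: H3 0.24, 0.23, 0.16; N3 -0.56, -0.47, -0.53; C9 0.23, 0.29, 0.28; C5 0.06, -0.11, -0.07; C4 0.10, 0.08, 0.04; C8 -0.04, -0.32, -0.18.

C8 is the carbon of the hydroxymethyl group, bonded to C4 in the reactant and to the former H3 in methanol; C8 is more negative at the transition state than at either end of the path: by 0.28 e than at the reactant end, by 0.14 e than at the product end. Reactant end of the path, transition state, product end: in that order, the sum of the Wiberg orders of the changing bonds that end at one atom: C8 (C8-H3 and C4-C8): 0.98, 0.55, 0.93, the transition state's the lowest of the three. Lowest at the transition state, by 0.10 or more against both ends, in 95, neither lowest nor highest by that much in 5, highest in 0: that is how the sum of the orders of an atom's changing bonds stands in every 100 named atoms, in the steps computed for this set as this one was, that have two or more such bonds and are more negative at the transition state than at either end of the path; C8 is among the 95 with the lowest sum at the transition state.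

For the fragmentation of the chain at C9-C5 and C4-C8 the calculation gives a 99.7 kcal/mol barrier in electronic energy above the minimum at the reactant end of the path at ωB97M-V/def2-TZVP//B3LYP-D3(BJ)/def2-SVP in the gas phase.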